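Right, the drawing first. `COC(=O)[C:4](C)=[N+:9]=[N-:2].c1coc(C[C:8]#[CH:1])n1>>COC(=O)[C@:4]1(C)[N:9]=[N:2][C:8](Cc2ncco2)=[CH:1]1`. I take the left side. C4 carries a methyl group and the ester group, and it is bonded to N9. N9 is the middle nitrogen, with the formal plus charge. N2 is the end nitrogen, with the formal minus charge. Now the other molecule. C1 is the terminal alkyne carbon, and it carries the hydrogen. C8 is the internal alkyne carbon. It bears a methylene group, and that group links it to a five-membered ring with one oxygen and one nitrogen.

The step drawn here, read from left to right, is a 1,3-dipolar cycloaddition of a diazo compound to an alkyne.

Now the right side. C4-C1 forms. N2-C8 forms. I count the drawn product ring: C4, N9, N2, C8, C1, five atoms. C4 now holds the methyl group, the ester group, N9 and C1. C4-N9 drops to a single bond. C1-C8 is triple on the left and double on the right.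

Between the two sides the calculation has a saddle point. There the reacting atoms form a ring of five atoms. It is s-trans: the non-reacting carbonyl group on C4 has its oxygen on the side of its bond to C4 away from the double bond C4-N9. That saddle point and the minima on both sides were optimised at B3LYP-D3(BJ)/def2-SVP. Every other level here is a single point on those structures.

Three things are open. How high is the barrier? What is the reaction energy? How far does each number differ from level to level?

From here on, what follows is electronic energy at B3LYP-D3(BJ)/def2-SVP in the gas phase, with each barrier counted from the separated molecules, wherever nothing else is named. The calculation gives a 12.9 kcal/mol barrier in electronic energy above the separated molecules at B3LYP-D3(BJ)/def2-SVP in the gas phase. The step as a whole comes with a reaction energy of -49.1 kcal/mol in electronic energy between the separate, relaxed molecules of the two sides at B3LYP-D3(BJ)/def2-SVP in the gas phase.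

Now I change the level and leave the structures alone. I start with B3LYP/def2-SVP. That single point carries a 19.9 kcal/mol barrier in electronic energy above the separated molecules at B3LYP/def2-SVP//B3LYP-D3(BJ)/def2-SVP in the gas phase. For the whole step it has a reaction energy of -41.6 kcal/mol in electronic energy between the separate, relaxed molecules of the two sides at B3LYP/def2-SVP//B3LYP-D3(BJ)/def2-SVP in the gas phase. Going from B3LYP-D3(BJ)/def2-SVP to B3LYP/def2-SVP//B3LYP-D3(BJ)/def2-SVP, in electronic energy in the gas phase, raises the barrier, counted from the separated molecules, by 7.0 kcal/mol.

One level remains, PBE0-D3(BJ)/def2-SVP. Here the saddle point carries a 12.1 kcal/mol barrier in electronic energy above the separated molecules at PBE0-D3(BJ)/def2-SVP//B3LYP-D3(BJ)/def2-SVP in the gas phase. The whole step comes with a reaction energy of -57.5 kcal/mol in electronic energy between the separate, relaxed molecules of the two sides at PBE0-D3(BJ)/def2-SVP//B3LYP-D3(BJ)/def2-SVP in the gas phase. Going from B3LYP-D3(BJ)/def2-SVP to PBE0-D3(BJ)/def2-SVP//B3LYP-D3(BJ)/def2-SVP, in electronic energy in the gas phase, moves the barrier, counted from the separated molecules, by 0.8 kcal/mol: the two values count as about the same.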